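Which bonds have to be made and broken? In `COC(=O)C[NH2+:7][BH3-:8].C/[CH:9]=[N:6]/C>>COC(=O)C[NH:7][BH2:8].C[CH2:9][NH:6]C`, H7-N6 and H8-C9 have to form, while H7-N7 and B8-H8 have to break.

As drawn, from left to right, this step is a transfer of two hydrogens from an amine borane to an imine.

What does each molecule bring to the reacting atoms? The amine borane `[BH3-:8][NH2+:7]CC(=O)OC` has N7 joined to B8, with a formal plus charge on N7 and a formal minus charge on B8. N7 bears two hydrogens, H7 among them, and a methylene carbon that leads on to a methyl ester. B8 bears three hydrogens, H8 among them. The imine `C/[CH:9]=[N:6]/C` has a double bond between C9 and N6. C9 bears a methyl group and one hydrogen, and N6 bears a methyl group.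

What is new on the product side? C9-N6 drops to a single bond. In the amine `C[CH2:9][NH:6]C`, C9 now bears two hydrogens, the former H8 among them, and N6 bears the former H7. In `[BH2:8][NH:7]CC(=O)OC`, N7 bears one hydrogen, B8 bears two, and neither atom carries a formal charge.

Barriers from the separated molecules, in electronic energy, in the gas phase, on geometries optimised at B3LYP-D3(BJ)/def2-SVP.

The barrier of this step: 6.3 kcal/mol at B3LYP-D3(BJ)/def2-SVP; 11.3 kcal/mol at B3LYP-D3(BJ)/def2-TZVP; the move, +5.0 kcal/mol. Over 73 steps of the class, computed alike, that change has a median of +4.5 kcal/mol; its middle eight tenths run from +4.1 kcal/mol to +6.0 kcal/mol: this step lies inside that span. What carries over to a next step computed alike is the barrier at B3LYP-D3(BJ)/def2-SVP plus the class's median, with an allowance of 1.5 kcal/mol, as an estimate of the barrier at B3LYP-D3(BJ)/def2-TZVP: eight of ten or more of the counted steps lay inside. Left as it stands, this step's 6.3 kcal/mol at B3LYP-D3(BJ)/def2-SVP lies 5.0 kcal/mol from its barrier at B3LYP-D3(BJ)/def2-TZVP; the class's median added gives a sum of 10.8 kcal/mol, 0.5 kcal/mol away: within the allowance. This step is itself among the 73 steps counted.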